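`C[CH:6]([OH:5])[CH:8](O)[C:9]#N`

A: C6 carries a methyl group and the hydroxyl oxygen O5. Next to it, C8 carries a second hydroxyl group and the cyano group, bound through C9. The reaction as drawn is `C[CH:6]([OH:5])[CH:8](O)[C:9]#N>>C[CH:6]([C:9]#N)[CH:8](O)[OH:5]`.

B: Which bonds change?

A: C8-C9 breaks and C6-O5 breaks, while C6-C9 forms and C8-O5 forms. The cyano group moves over to C6, and O5 moves over to C8, which then bears two hydroxyl groups. C6, C8, C9 and O5 make up a ring of four atoms at the transition state.

B: What would one expect from the structures alone?

A: The forecaster reasoned that a cyano group on a carbon bearing a hydroxyl would be a good bridging group. It expected the triple bond to help C9 take up negative character as C8-C9 lengthened and C9 leaned toward C6. The hydroxyl on C6 should be the poorer migrating group, and its bond to C6 should resist stretching until C6 was electron-poor and C8 electron-rich. The forecaster concluded that C8-C9 would change first and that the transfer of O5 would lag and finish beyond the saddle. That uneven timing should give a path in two stages through one transition state.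

B: And its position and height?

A: The forecaster assumed that reactant and product would be close in stability, so the transition state should sit centrally between them. The forecaster reasoned that four sigma bonds must be breaking or forming at once in a four-centred array with no catalyst, and it judged the barrier from that.

B: Then let us walk the path.

A: Energies come first. What follows is electronic energy at B3LYP-D3(BJ)/def2-SVP in the gas phase wherever nothing else is named, with each barrier counted from the minimum at the reactant end of the path. For the bonds, the bond orders are of Wiberg's kind, in the IAO basis.

B: How do C8-C9 and C6-O5 stand on the climb?

A: At 49% of the stretch of the path in which the bonds change the electronic energy at B3LYP-D3(BJ)/def2-SVP in the gas phase is 82.3 kcal/mol above the minimum at the reactant end of the path, with C6-C9 at 2.38 Å (bond order 0.14), C8-O5 at 1.92 Å (0.31), C8-C9 at 2.43 Å (0.19), C6-O5 at 1.71 Å (0.62).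

B: Where does the transition state lie?

A: The transition state comes at 55% of the stretch of the path in which the bonds change. The blind forecast that the transition state would be central holds: the four forming and breaking bonds have made 50% of their change in bond order at the transition state, on average: by that measure (under 40% early, over 60% late) it is central; where it lies on the way, in per cent of the stretch, is another measure.

B: How high is it?

A: The calculation gives a barrier in electronic energy above the minimum at the reactant end of the path at ωB97M-V/def2-TZVP//B3LYP-D3(BJ)/def2-SVP in the gas phase that comes to 84.5 kcal/mol. Beside it stands a barrier in electronic energy above the minimum at the reactant end of the path at B3LYP-D3(BJ)/def2-SVP in the gas phase that comes to 84.3 kcal/mol. The blind forecast of 58.0 kcal/mol for the barrier in electronic energy above the minimum at the reactant end of the path at B3LYP-D3(BJ)/def2-SVP in the gas phase was 26.3 kcal/mol too low.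

B: Do the bonds change together or one after the other?

A: Along the path C6-O5 lags behind C8-C9. C8-C9 is half changed at 28% of the stretch of the path in which the bonds change, and C6-O5 is half changed at 55% of that stretch. For C8-O5, C8-O5 is half changed at 61% of that stretch. On the sequence, the blind forecast that C8-C9 would change before C8-O5 along the path holds: along the path C8-O5 lags behind C8-C9. The forecast that the path would run in two stages does not hold: the path has a single stage.

B: And further on, at C6-C9 and C8-O5?

A: At 98% of the stretch of the path in which the bonds change the electronic energy at B3LYP-D3(BJ)/def2-SVP in the gas phase is 19.0 kcal/mol above the minimum at the reactant end of the path, with C6-C9 at 1.74 Å (bond order 0.92), C8-O5 at 1.51 Å (0.88), C8-C9 at 2.63 Å (0.00), C6-O5 at 2.23 Å (0.04). The point at 98% of that stretch is not the path's end: its energy stands 30.5 kcal/mol above the minimum at the product end of the path. The step has a -11.5 kcal/mol reaction energy in electronic energy between the minima at the two ends of the path at B3LYP-D3(BJ)/def2-SVP in the gas phase. At this level the product lies further below the reactant than the forecaster assumed in taking them to be close in stability.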